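Question: how does the step `C=C[C:5]#[N+:3][O-:1].CCN(C)[C:4]#[N:8]>>C=C[c:5]1[n:3][o:1][c:4](N(C)CC)[n:8]1` run, bond by bond, and how high is its barrier?

Two bonds have to form, C5-N8 and O1-C4, and none is drawn as breaking. C5-N3 and N8-C4, the two triple bonds of the drawing, end up as bonds of a ring. As drawn, from left to right, this step is a 1,3-dipolar cycloaddition of a nitrile oxide to a nitrile. Partner A is `C=C[C:5]#[N+:3][O-:1]`, which bears O1, N3 and C5, and partner B is `CCN(C)[C:4]#[N:8]`, which bears C4 and N8. The drawing puts a positive formal charge on N3 and a negative one on O1. A vinyl group sits on C5, and C4 carries an amino nitrogen with a methyl and an ethyl group. The product `C=Cc1noc(N(C)CC)n1` holds a five-membered ring.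

Do the two new bonds form in a single stage, or does an intermediate lie between? Which of them comes on ahead, and which partner gives electrons?

The path has a single stage. The saddle point shows C5-N8 at 2.02 Å and O1-C4 at 2.43 Å at the transition state. For comparison, the closed ring has a C5-N8 distance of 1.37 Å at the product end of the path and an O1-C4 distance of 1.35 Å.

The bond orders are of Wiberg's kind, in the IAO basis and the charges are IAO charges, at B3LYP-D3(BJ)/def2-SVP. How far has each new bond come? C5-N8 has made 26% of its change in bond order at the transition state, and O1-C4 has made 14% of its change in bond order. In the optimised structure, the bond order of O1-C4 at the transition state, 0.15, is smaller than that of C5-N8, 0.31. Along the path O1-C4 lags behind C5-N8. The transition state is early, and the calculation assigns it a synchronicity of 0.70 at the transition state.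

Which partner gives electrons? Partner B has given up 0.05 e of charge at the transition state, and partner A has taken up 0.05 e of charge at the transition state. The orbitals of the two molecules belong to the same question: the gap from the HOMO of partner B to the LUMO of partner A at B3LYP-D3(BJ)/def2-SVP, 5.0 eV, is smaller than the gap from the HOMO of partner A to the LUMO of partner B at B3LYP-D3(BJ)/def2-SVP, 7.7 eV.

How high is the barrier? The level is ωB97X-D/def2-SVP//B3LYP-D3(BJ)/def2-SVP in the gas phase and the energies are given in free energy (low modes after Grimme, 1 M), unless something else is named; a barrier is counted from the complex of the two partners. The calculation gives a 20.6 kcal/mol barrier in free energy (low modes after Grimme, 1 M) above the complex of the two partners at ωB97X-D/def2-SVP//B3LYP-D3(BJ)/def2-SVP in the gas phase.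

What does it cost to bend each partner into shape, and what comes back from their contact? In the calculation, the 18.7 kcal/mol of electronic energy to distort partner A, the 4.0 kcal/mol of electronic energy to distort partner B and the electronic interaction energy of -16.7 kcal/mol between them add up to the barrier of 6.0 kcal/mol in electronic energy above the separated molecules at B3LYP-D3(BJ)/def2-SVP in the gas phase.

Where does the step end? It closes with a reaction energy of -56.5 kcal/mol in free energy (low modes after Grimme, 1 M) between the minima at the two ends of the path at ωB97X-D/def2-SVP//B3LYP-D3(BJ)/def2-SVP in the gas phase.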